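Student: Here is the step: `COC(=O)[C:6]#[N+:5][N-:4]C.c1cncc([C:1]#[CH:8])c1>>COC(=O)[c:6]1[n:5][n:4](C)[cH:8][c:1]1-c1cccnc1`. How far does its barrier differ from one level of theory to another?

Tutor: Begin with the bonds. C6-C1 and N4-C8 are the two bonds that form, and nothing in the drawing breaks outright. Bonds already present change too: the computed orders of N5-N4, C6-N5 and C1-C8 go down between the two ends of the path. One partner has C6 carrying the ester group and triply bonded to N5, which bears a positive formal charge, while N4 bears the negative charge and the methyl group. The other partner has C1 carrying the pyridine ring and triply bonded to C8, the end carbon with its hydrogen. The product holds a five-membered ring of C6, N5, N4, C8 and C1. As drawn, from left to right, this step is a 1,3-dipolar cycloaddition of a nitrile imine to an alkyne. At the saddle point the reacting atoms form a ring of five atoms.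

The saddle point and the minima on both sides were optimised at B3LYP-D3(BJ)/def2-SVP in the gas phase. Every other level here is a single point on those structures. So how high is the barrier, and what does each further level give? Unless something else is named, barriers are counted from the complex of the two partners and given in electronic energy, in the gas phase, at B3LYP-D3(BJ)/def2-SVP. The calculation finds a barrier of 11.1 kcal/mol in electronic energy above the complex of the two partners at B3LYP-D3(BJ)/def2-SVP in the gas phase. The step as a whole carries a reaction energy of -103.2 kcal/mol in electronic energy between the minima at the two ends of the path at B3LYP-D3(BJ)/def2-SVP in the gas phase.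

Now change the basis set: what comes from B3LYP-D3(BJ)/6-31G(d)? This single point gives a barrier of 10.1 kcal/mol in electronic energy above the complex of the two partners at B3LYP-D3(BJ)/6-31G(d)//B3LYP-D3(BJ)/def2-SVP in the gas phase. For the step as a whole it yields a reaction energy of -103.5 kcal/mol in electronic energy between the minima at the two ends of the path at B3LYP-D3(BJ)/6-31G(d)//B3LYP-D3(BJ)/def2-SVP in the gas phase. Set against B3LYP-D3(BJ)/def2-SVP, B3LYP-D3(BJ)/6-31G(d)//B3LYP-D3(BJ)/def2-SVP moves the barrier, counted from the complex of the two partners, by 1.0 kcal/mol: the two values count as about the same; both barriers are in electronic energy in the gas phase.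

Keep that basis set and drop the dispersion term, and you have B3LYP/6-31G(d). What stands there? Its single point gives a barrier of 12.1 kcal/mol in electronic energy above the complex of the two partners at B3LYP/6-31G(d)//B3LYP-D3(BJ)/def2-SVP in the gas phase. The two ends of the path are then separated by a reaction energy of -102.8 kcal/mol in electronic energy between the minima at the two ends of the path at B3LYP/6-31G(d)//B3LYP-D3(BJ)/def2-SVP in the gas phase. Set against B3LYP-D3(BJ)/def2-SVP, B3LYP/6-31G(d)//B3LYP-D3(BJ)/def2-SVP moves the barrier, counted from the complex of the two partners, by 1.0 kcal/mol: the two values count as about the same; both barriers are in electronic energy in the gas phase.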